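Take the reactant as drawn, `COC[C@@H:6]1[CH:1]=[C:4](C)[O:3]1`, and go round its ring with me. The molecule holds a four-membered ring of three carbons and one oxygen. C6 is the saturated ring carbon: it carries one hydrogen and a methoxymethyl group, and it is the stereocentre of the molecule. In that group a methylene stands between C6 and the methoxy oxygen. Next to C6 you find C1, with one hydrogen and a double bond to C4. C4 carries a methyl group and is bonded to O3, and O3 is bonded to C6.

Now look at the other side, `COC/[CH:6]=[CH:1]/[C:4](C)=[O:3]`. You have an open chain with the same atoms. O3 is a carbonyl oxygen on C4, and the methyl group is still on C4. C1 and C6 each keep their one hydrogen, C6 keeps the methoxymethyl group, and the two carbons are doubly bonded to each other. The stereocentre at C6 is gone.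

What has to change, then? Read it off the two drawings. O3-C6 breaks. O3-C4 rises to a double bond, C1-C6 rises to a double bond, and C4-C1 drops to a single bond. All of this happens inside the old ring, and no hydrogen moves.

As drawn, from left to right, this step is a four-electron ring opening of a 2H-oxete.

What do you want to know about this step? How high is the barrier? Where on the path does the transition state lie? How long is the breaking bond at the places where we stop? And where does the product end stand in energy against the reactant end? One thing to settle straight away: is there a stop on the way? The path runs in one stage.

Two conventions come in here. For everything that follows, energies are given in electronic energy at B3LYP-D3(BJ)/def2-SVP in the gas phase, unless something else is named, and a barrier is counted from the minimum at the reactant end of the path. Also, by bond order is meant the Wiberg bond order in the IAO basis.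

Let us walk the path now. Keep your eye on O3-C6, the one bond that breaks. At 27% of the stretch of the path in which the bonds change the electronic energy at B3LYP-D3(BJ)/def2-SVP in the gas phase is 17.1 kcal/mol above the minimum at the reactant end of the path, with O3-C6 at 1.79 Å (bond order 0.75).

Stay with that bond and ask where the top of the climb comes. The transition state lies at 53% of the stretch of the path in which the bonds change, and judged by how far the bond changes have come, the transition state is central. What does O3-C6 look like up there? At 53% of the stretch of the path in which the bonds change the electronic energy at B3LYP-D3(BJ)/def2-SVP in the gas phase is 22.3 kcal/mol above the minimum at the reactant end of the path, with O3-C6 at 1.99 Å (bond order 0.51). And where on the stretch does that bond reach the midpoint of its change? O3-C6 reaches half of its change at 55% of the stretch of the path in which the bonds change.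

How high is the top, then? The step has a barrier in electronic energy above the minimum at the reactant end of the path at B3LYP-D3(BJ)/def2-SVP in the gas phase that comes to 22.3 kcal/mol; beside it stands a barrier in electronic energy above the minimum at the reactant end of the path at ωB97M-V/def2-TZVP//B3LYP-D3(BJ)/def2-SVP in the gas phase that comes to 24.5 kcal/mol.

Now go past the top and look at O3-C6 again. At 74% of the stretch of the path in which the bonds change the electronic energy at B3LYP-D3(BJ)/def2-SVP in the gas phase is 18.2 kcal/mol above the minimum at the reactant end of the path, with O3-C6 at 2.13 Å (bond order 0.26). The point at 74% of that stretch is not the path's end: its energy stands 45.8 kcal/mol above the minimum at the product end of the path. The step as a whole has a reaction energy in electronic energy between the minima at the two ends of the path at B3LYP-D3(BJ)/def2-SVP in the gas phase that comes to -27.6 kcal/mol.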